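Which bonds are made and which change in the reaction `O=[C:2]=[CH:7]Cl.CC(C)[CH:6]=[C:9]=O>>CC(C)[C@H:6]1[C:2](=O)[C@H:7](Cl)[C:9]1=O`, and what does each reacting atom bear in the product?

As drawn, from left to right, this step is a [2+2] cycloaddition of two ketenes to a cyclobutane-1,3-dione.

Two bonds have to be made: C7-C9 forms and C2-C6 forms. Two further bonds change: C7-C2 drops to a single bond and C6-C9 drops to a single bond. The drawn structures show no bond lost entirely, and every atom of both reactants ends up in the one product.

One reactant, `O=[C:2]=[CH:7]Cl`, is chloroketene. Its central carbon C2 carries a double bond to oxygen and a double bond to C7, and C7 carries one chlorine atom and one hydrogen atom. The other reactant, `CC(C)[CH:6]=[C:9]=O`, is isopropylketene. Its central carbon C9 carries a double bond to oxygen and a double bond to C6, and C6 carries one hydrogen atom and an isopropyl group.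

The new bonds run crosswise between the two molecules. C7, the chlorine-bearing end of one ketene, is joined to C9, the central carbon of the other. C6, the isopropyl-bearing end, is joined to C2, the central carbon of the chloroketene.

The product is `CC(C)[C@H:6]1[C:2](=O)[C@H:7](Cl)[C:9]1=O`, with a new four-membered ring of carbon atoms. The ring runs C6, C2, C7, C9 and back to C6. C2 and C9 are now ring carbonyl carbons, each keeping its double bond to oxygen. C7 bears the chlorine and a hydrogen, C6 bears the isopropyl group and a hydrogen, and both are drawn as stereocentres.

B3LYP-D3(BJ)/def2-SVP for energies, geometries and harmonic frequencies alike, ideal gases at 298.15 K and 1 atm each; in this class two molecules meet at the saddle point, and barriers count from the separated molecules. From electronic to Gibbs free energy a barrier adds three changes: zero-point energy, thermal enthalpy, and entropy times minus the temperature. 17.3 kcal/mol in electronic energy, 29.5 kcal/mol in free energy: a correction of +12.2 kcal/mol. Two molecules become one unit at the saddle point, so free motion turns into vibration: the entropy term alone comes to +11.7 kcal/mol. Four in five of 99 counted reactions of the class show a correction from +12.9 kcal/mol to +14.7 kcal/mol, median +13.8 kcal/mol; here it lies under that range. Adding 13.8 kcal/mol to the electronic barrier of each of these reactions gave the one in free energy to within 0.9 kcal/mol in at least four cases in five: the margin to keep. Here: 31.1 kcal/mol by the sum, 29.5 kcal/mol by the calculation: 1.6 kcal/mol apart, outside the margin.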